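In `c1ccc([C:6]#[N+:4][CH2-:7])cc1.C1COC([C:9]#[CH:8])O1>>c1ccc([C:6]2=[N:4][CH2:7][CH:8]=[C:9]2C2OCCO2)cc1` the bonds that have to be made are C6-C9 and C7-C8.

As drawn, from left to right, this step is a 1,3-dipolar cycloaddition of a nitrile ylide to an alkyne.

Does any bond have to break outright? In the drawing, none does.

What is the first molecule? `[CH2-:7][N+:4]#[C:6]c1ccccc1` has a chain of three atoms, C6, N4 and C7. C6 bears a phenyl group and is joined to N4 by a triple bond. N4 carries the formal positive charge. C7 is a methylene end with the formal negative charge, joined to N4 by a single bond.

What is the second molecule? `[CH:8]#[C:9]C1OCCO1` is a terminal alkyne. C8 carries a hydrogen atom. C9 carries a five-membered ring holding two oxygen atoms, attached through the ring carbon that stands between those two oxygens.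

Which end meets which? The drawing joins C6, the phenyl-bearing end of the ylide, to C9, the alkyne carbon with the oxygen ring. C7, the methylene end, goes to C8, the alkyne carbon with the hydrogen.

What is new in `[CH:8]1=[C:9](C2OCCO2)[C:6](c2ccccc2)=[N:4][CH2:7]1`? A five-membered ring of C6, N4, C7, C8 and C9 has closed, and it bears no formal charge. C9-C8, triple in the alkyne, is drawn double in this ring, and C6 and N4 now share a double bond.

Counted from the complex of the two partners: electronic energies, gas phase, geometries from B3LYP-D3(BJ)/def2-SVP throughout.

Between B3LYP-D3(BJ)/def2-SVP and B3LYP-D3(BJ)/def2-TZVP this step's barrier moves by +0.5 kcal/mol: from 6.3 kcal/mol to 6.8 kcal/mol.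

The moves of 61 steps computed alike in its class have the median +0.4 kcal/mol; between -0.1 kcal/mol and +0.6 kcal/mol fall eight of ten moves: this step lies inside that span.

A small median move, +0.4 kcal/mol: the allowance is what to mind; what carries over to a next step computed alike is the barrier at B3LYP-D3(BJ)/def2-SVP plus the class's median, with an allowance of 0.5 kcal/mol, as an estimate of the barrier at B3LYP-D3(BJ)/def2-TZVP: in the class itself that held for eight of ten or more of the steps.

Before anything is added, this step's two barriers stand 0.5 kcal/mol apart; the class's median added gives a sum of 6.7 kcal/mol, 0.1 kcal/mol away: within the allowance.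

The 61 steps counted include this step.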